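`C[C:9]1=[C:4](c2ccc(Br)cc2)[CH2:7][S:3](=O)(=O)[CH2:6]1`

C7-S3 and C6-S3 are the two bonds in question in `C[C:9]1=[C:4](c2ccc(Br)cc2)[CH2:7][S:3](=O)(=O)[CH2:6]1>>C[C:9]([C:4](c1ccc(Br)cc1)=[CH2:7])=[CH2:6].O=[S:3]=O`. The step drawn here, read from left to right, is a cheletropic loss of sulfur dioxide from a 3-sulfolene to a diene.

What is the reactant? It is a five-membered ring made up of S3, C7, C4, C9 and C6. S3 is a sulfone sulfur: it carries two doubly bonded oxygens and is bonded to the two methylene carbons C7 and C6. C4 and C9 are the two carbons of the ring's double bond.

What sits at the carbons of the ring? C4 carries a para-bromophenyl group and C9 carries a methyl group. C7 and C6 carry two hydrogens each.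

Which bonds change? C7-S3 breaks and C6-S3 breaks, and S3 leaves with its two oxygens as the small molecule `O=[S:3]=O`. C7-C4 rises to a double bond. C9-C6 rises to a double bond. C4-C9 drops to a single bond. Those are the changes to the bonds between the reacting atoms, and the ring is open once both bonds to S3 are gone.

What does the carbon fragment become? It is the open-chain diene `[CH2:6]=[C:9](C)[C:4](=[CH2:7])c1ccc(Br)cc1`, in which C7 and C6 are the two methylene ends, and C4 and C9 are the two inner carbons, joined to each other by the single bond between the two double bonds.

Every barrier is taken from the reactant at its lowest located minimum; all barriers rest on electronic energies from B3LYP-D3(BJ)/def2-SVP; the structures are the gas-phase ones throughout, and a solvent model is laid on them in single-point calculations. For this step the calculation gives a barrier of 20.4 kcal/mol in the gas phase and of 21.7 kcal/mol in a conductor-like polarizable continuum model of toluene; the shift with the change of medium is +1.3 kcal/mol. Across the 494 steps counted in this class, eight of ten shifts lie from +0.1 kcal/mol to +1.2 kcal/mol, around a median of +0.7 kcal/mol; this step belongs to those counted and lies above that span. When a further step of the class is taken up, add 0.7 kcal/mol to its barrier in the gas phase to estimate the one in the conductor-like model of toluene; that estimate has a margin of 0.6 kcal/mol, the farthest that the span runs from its median; no error of a continuum model is in that margin, only the spread of the shift; at 0.6 kcal/mol the margin is over half of the median's 0.7 kcal/mol: the rule says which way the barrier shifts rather than how far. Taking this step as the case, 20.4 kcal/mol plus 0.7 kcal/mol is 21.1 kcal/mol, beside 21.7 kcal/mol computed in the conductor-like model of toluene; the two lie 0.6 kcal/mol apart, inside the margin; had nothing been added, 1.3 kcal/mol would lie between the two; a step past the span's end nearer the median may still be inside the margin, which goes by the longer side. B3LYP-D3(BJ)/def2-SVP puts this step's gas-phase barrier too low: on the same geometries ωB97M-V/def2-TZVP gives 35.0 kcal/mol.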